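`C/[N:9]=[CH:2]/[CH:6]=[C:1](/c1cc(F)cc(F)c1)[O:4][C:8](C)=O`

Start with what sits where. N9 carries a methyl group and is double-bonded to C2, a carbon with one hydrogen. C2 is joined by a single bond to C6, also a carbon with one hydrogen, and C6 is double-bonded to C1. C1 has two further substituents: a six-membered aromatic ring with fluorine on both meta positions, and O4. O4 in turn carries an acetyl group, whose carbonyl carbon is C8, with its methyl group and its own carbonyl oxygen. Along the chain O4, C1, C6, C2, N9, the two end atoms are O4 and N9, with three carbons between them. As drawn, C2 and O4 stand cis across the C6-C1 double bond. The whole step as drawn: `C/[N:9]=[CH:2]/[CH:6]=[C:1](/c1cc(F)cc(F)c1)[O:4][C:8](C)=O>>C[N:9](/[CH:2]=[CH:6]\[C:1](c1cc(F)cc(F)c1)=[O:4])[C:8](C)=O`. As drawn, from left to right, this step is a 1,5-shift of an acyl group from oxygen to nitrogen.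

Now the bonds, all of them between labelled atoms of that chain and C8. One bond forms, N9-C8, and one breaks, O4-C8. Four further bonds change order along the chain: C2-C6 rises to a double bond, C1-O4 rises to a double bond, N9-C2 drops to a single bond, and C6-C1 drops to a single bond. Both sides are neutral as drawn, with no formal charge on any atom. The fluorinated ring and both methyl groups keep all their bonds. New in the product: N9 is an amide nitrogen holding the acetyl group, C1 is a ketone carbon with O4 as its carbonyl oxygen, and N9 and C1 stand cis across the new C2-C6 double bond.

Gas phase, electronic energies, barriers from the reactant at its lowest located minimum; the geometries come from B3LYP-D3(BJ)/def2-SVP. Between M06-2X/def2-TZVP and ωB97M-V/def2-TZVP this step's barrier moves by -0.5 kcal/mol: from 11.2 kcal/mol to 10.7 kcal/mol. The class's own record, 64 steps computed alike: a median move of -0.8 kcal/mol, eight of ten from -1.8 kcal/mol to -0.5 kcal/mol: this step lies at the upper edge of that span. The barrier at M06-2X/def2-TZVP with the class's median added came within 1.0 kcal/mol of the barrier at ωB97M-V/def2-TZVP in eight of ten or more of these steps: allow for as much on a next step of the class. On this step itself 11.2 kcal/mol with the median added gives 10.4 kcal/mol, 0.3 kcal/mol from the 10.7 kcal/mol at ωB97M-V/def2-TZVP: within that allowance.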